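In `COC(=O)[C:3]1=[C:6](CC#N)[CH2:8][C:5](=[O:1])[CH2:9]1>>COC(=O)[C:3]([C:6](CC#N)=[CH2:8])=[CH2:9].[C-:5]#[O+:1]`, the bonds that have to be broken are C8-C5 and C9-C5. The step drawn here, read from left to right, is a cheletropic loss of carbon monoxide from a cyclic ketone to a diene.

What is the reactant? It is a five-membered ring of C3, C6, C8, C5 and C9, with a double bond between C3 and C6. C5 is the ketone carbon and carries O1. C8 and C9 are methylene carbons, each joined to C5. C3 bears a methyl ester group, joined through its carbonyl carbon. C6 bears a cyanomethyl group, in which a methylene carbon links C6 to the cyano group.

What leaves the ring? C5 and O1 leave as carbon monoxide, drawn with a negative formal charge on C5 and a positive one on O1. C5-O1, a double bond in the reactant, is a triple bond in carbon monoxide.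

What becomes of the four remaining ring carbons? They make an open chain in the order C8, C6, C3, C9, with a methylene carbon at each end. C8-C6 rises to a double bond, C3-C9 rises to a double bond, and C6-C3 drops to a single bond.

Barriers are told in electronic energy, at B3LYP-D3(BJ)/def2-SVP; no structure was relaxed in a solvent model: each such model acts on the gas-phase geometries as they are; a barrier is counted from the reactant at its lowest located minimum. For this step the calculation gives a barrier of 55.1 kcal/mol in the gas phase and of 56.8 kcal/mol in a conductor-like polarizable continuum model of acetonitrile: the change of medium shifts the barrier by +1.7 kcal/mol. With 453 steps of this class counted, the shifts centre on a median of +1.9 kcal/mol, with eight of ten inside +1.0 kcal/mol to +2.4 kcal/mol; this step belongs to those counted and lies within that span. Turning to a further step of this class, the barrier in the conductor-like model of acetonitrile is estimated as the one in the gas phase plus 1.9 kcal/mol; the margin that goes with the estimate is 0.9 kcal/mol, the span's greatest distance from the median; the margin is on the shift alone, not on how true the continuum model is. Taking this step as the case, 55.1 kcal/mol plus 1.9 kcal/mol is 57.0 kcal/mol, and the calculation in the conductor-like model of acetonitrile has 56.8 kcal/mol; the gap, 0.2 kcal/mol, lies inside the margin; with nothing added the gap would be 1.7 kcal/mol.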